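Look at `C1CC1[C@@H]1C[C@H:3]2[N:7]=[N:8][C@@H:1]1[CH:9]=[N:2]2>>C1CC1[C@@H]1C[CH:3]=[N:2][CH:9]=[CH:1]1.[N:8]#[N:7]` and ask which groups sit on and next to the reacting atoms. C1 and C3 each carry one hydrogen, the saturated carbon next to C1 bears the cyclopropyl group, and C3 has a methylene group as its neighbour. As drawn, from left to right, this step is a retro-Diels-Alder loss of dinitrogen from the bicyclic adduct of an azine and an alkene. What is the reactant? It is a bicycle with C1 and C3 as bridgeheads, joined by three bridges of two atoms each: N8 and N7 with a double bond between them, C9 and N2 with a double bond between them, and the two saturated carbons. Which bonds change? C1-N8 breaks and N7-C3 breaks, and the bridge of N8 and N7 leaves as dinitrogen, in which N8-N7 rises to a triple bond. What is new in the remaining six-membered ring? C1-C9 rises to a double bond, C3-N2 rises to a double bond, and N2-C9 drops to a single bond. C1 now bears its hydrogen, C9 and the carbon with the cyclopropyl group; C3 bears its hydrogen, N2 and the methylene group. Barriers from the reactant at its lowest located minimum, in electronic energy, in the gas phase, on geometries optimised at B3LYP-D3(BJ)/def2-SVP. At B3LYP-D3(BJ)/def2-SVP this step's barrier is 7.9 kcal/mol, at B3LYP-D3(BJ)/def2-TZVP 6.6 kcal/mol: a move by -1.3 kcal/mol. In its class, 376 steps computed alike, the same change comes to -1.3 kcal/mol in the median and to between -1.5 kcal/mol and -1.1 kcal/mol in eight of ten: this step lies inside that span. The barrier at B3LYP-D3(BJ)/def2-TZVP of a next step computed alike is estimated by its barrier at B3LYP-D3(BJ)/def2-SVP with the class's median added, give or take 0.2 kcal/mol: in the class itself that held for eight of ten or more of the steps. If nothing is added, this step's barrier at B3LYP-D3(BJ)/def2-SVP is 1.3 kcal/mol off the one at B3LYP-D3(BJ)/def2-TZVP; adding the median gives 6.6 kcal/mol and leaves 0.0 kcal/mol: within the allowance. This step is itself among the 376 steps counted.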